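Let us start with what the forecaster had on the board: the two drawn molecules, the list of bonds that change, the method and the question. It had no geometry, no energy and no bond order. We put the same drawing up: `c1ccc([N+:7](=[CH2:1])[O-:8])cc1.C1[CH:5]=[CH:2]1>>c1ccc([N:7]2[CH2:1][C@H:5]3C[C@H:2]3[O:8]2)cc1`. To fix names, partner A is `[CH2:1]=[N+:7]([O-:8])c1ccccc1`, which bears C1, N7 and O8, and partner B is `[CH:2]1=[CH:5]C1`, which bears C2 and C5.

Reading the drawing is free for everybody. C1 is a methylene carbon doubly bonded to N7, N7 carries the phenyl group and a formal positive charge, and O8 carries the formal negative charge. C5 and C2 are the two doubly bonded carbons of a three-membered ring. C1-C5 forms and O8-C2 forms, so a five-membered ring closes onto the small one. C1-N7 drops to a single bond, and C5-C2 drops to a single bond.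

From there the forecaster reasoned toward a geometry. It thought that the carbon end of the three-atom unit would bond the more strongly in the developing ring. It reasoned that the phenyl group on nitrogen delocalizes into that unit, and that this should slow the approach of the oxygen. The carbon-carbon contact was therefore expected to be the shorter of the two, and the carbon-oxygen contact was expected to be somewhat longer. Both contacts should still stand well above their product lengths, and the small ring's double bond should be only partly pyramidalized, so the forecaster pictured an early saddle point. For the climb, it argued that the small ring would be an eager partner and that the entropy would be partly paid in the complex. It thought that the phenyl conjugation should stabilize the starting molecule, and that this would push the estimate up a little.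

Now we walk through the optimised saddle point, an exo arrangement in which the reacting atoms form a ring of five. For the carbon-carbon contact we find a C1-C5 distance of 2.36 Å at the transition state. The forecast of 2.20 Å for C1-C5 was 0.16 Å too short. On the oxygen side the structure has an O8-C2 distance of 2.28 Å. As to that contact, the forecast of 2.35 Å for O8-C2 was 0.07 Å too long, which counts as a hit. The guess that the carbon-carbon contact would be the shorter of the two does not hold: it is the longer.

Next we ask how far the bonding has come, and one convention is needed: by bond order is meant the Wiberg bond order in the IAO basis, by charge the IAO charge, at B3LYP-D3(BJ)/def2-SVP. With that in hand, C1-C5 has covered 23% of the way to its product bond order at the transition state, and O8-C2 has covered 20% of the way to its product bond order. Where on the path does that put the saddle point? The blind forecast that the transition state would be early holds: the transition state is early.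

What remains is the height. Our convention for energies: the level is ωB97M-V/def2-TZVP//B3LYP-D3(BJ)/def2-SVP in the gas phase and the energies are given in free energy (harmonic, 1 M), unless something else is named; a barrier is counted from the complex of the two partners. The calculation gives a barrier of 8.8 kcal/mol in free energy (harmonic, 1 M) above the complex of the two partners at ωB97M-V/def2-TZVP//B3LYP-D3(BJ)/def2-SVP in the gas phase. Against that number, the blind forecast of 12.0 kcal/mol for the barrier in free energy (harmonic, 1 M) above the complex of the two partners at ωB97M-V/def2-TZVP//B3LYP-D3(BJ)/def2-SVP in the gas phase was 3.2 kcal/mol too high.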